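Look at the reactant as drawn, `C[CH2:9][C:7](O)(O)[C@@H:1](C)[O:4]O`, and take stock of the neighbours. C7 carries two hydroxyl groups, the ethyl group through C9, and a bond to C1. C1 carries a methyl group, a hydrogen, and the hydroperoxide group through O4. Now look at the product, `C[CH2:9][C@@H:1](C)[C:7](O)(O)[O:4]O`. What has happened? The ethyl group and the hydroperoxide group have traded places across the bond that joins C1 and C7. Two bonds break, C7-C9 and C1-O4. Two bonds form, C1-C9 and C7-O4. The four reacting atoms make up a ring of four at the transition state.

What would you say with only these drawings in hand? The forecaster reasoned that swapping two groups across one carbon-carbon bond should be costly, since two sigma bonds would have to be partly broken at once in a four-center arrangement. It reasoned that the two hydroxyl groups on C7 could steady a positive charge there, and, mistakenly, that the hydroperoxide group should leave C1 readily, when an unactivated hydroperoxide is in fact a poor leaving group. The forecaster expected the ethyl group to slide toward C1 as the oxygen departs, and it expected O4 to swing onto C7 only once the ethyl transfer was essentially done. The forecaster pictured a path in two stages through one saddle point. The saddle point itself was expected to sit midway, with the ethyl group bridging the two carbons. The barrier should then be raised by the four-center geometry and by charge separation.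

Now walk the path with me. Two conventions come up front. For the energies, what follows is electronic energy at B3LYP-D3(BJ)/def2-SVP in the gas phase wherever nothing else is named, with each barrier counted from the minimum at the reactant end of the path. For the bonds, the bond orders are of Wiberg's kind, in the IAO basis.

Where do the four atoms stand on the way up to the summit? Keep your eye on the two bonds of the reactant and on the carbon-carbon contact across the ring: at 26% of the stretch of the path in which the bonds change the electronic energy at B3LYP-D3(BJ)/def2-SVP in the gas phase is 76.0 kcal/mol above the minimum at the reactant end of the path, with C1-C9 at 2.27 Å (bond order 0.20), C7-O4 at 2.52 Å (0.02), C7-C9 at 2.01 Å (0.53), C1-O4 at 2.07 Å (0.42).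

Where is the top? In the calculation, the transition state comes at 33% of the stretch of the path in which the bonds change. On its character: the blind forecast that the transition state would be central holds: judged by how far the bond changes have come, the transition state is central.

How high is it? The climb comes out as an 80.5 kcal/mol barrier in electronic energy above the minimum at the reactant end of the path at B3LYP-D3(BJ)/def2-SVP in the gas phase. A single-point energy on the same geometries gives an 84.5 kcal/mol barrier in electronic energy above the minimum at the reactant end of the path at ωB97M-V/def2-TZVP//B3LYP-D3(BJ)/def2-SVP in the gas phase. Set against that height, the blind forecast of 42.0 kcal/mol for the barrier in electronic energy above the minimum at the reactant end of the path at B3LYP-D3(BJ)/def2-SVP in the gas phase was 38.5 kcal/mol too low.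

Which of the four bonds is left to do its work beyond the summit? Watch the oxygen and C7. The calculation finds that C1-C9 reaches half of its change at 38% of the stretch of the path in which the bonds change, while C7-O4 reaches half of its change at 77% of that stretch. Turning to the sequence: the blind forecast that C1-C9 would change before C7-O4 along the path holds: along the path C1-C9 changes before C7-O4.

Now go to the product end of the stretch and look again at all four distances, the oxygen's in particular: at 99% of the stretch of the path in which the bonds change the electronic energy at B3LYP-D3(BJ)/def2-SVP in the gas phase is 9.3 kcal/mol above the minimum at the reactant end of the path, with C1-C9 at 1.55 Å (bond order 0.98), C7-O4 at 1.70 Å (0.67), C7-C9 at 2.52 Å (0.01), C1-O4 at 2.52 Å (0.02).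

Does the path pause anywhere between these points? The blind forecast that the path would run in two stages does not hold: the path runs in one stage.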